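`CC[C:9](C)=[N+:5]=[N-:1].C[C:6]#[CH:4]>>CC[C@@:9]1(C)[N:5]=[N:1][CH:4]=[C:6]1C`

`CC[C:9](C)=[N+:5]=[N-:1].CO[C:6]#[CH:4]>>CC[C@:9]1(C)[N:5]=[N:1][CH:4]=[C:6]1OC`

One class holds both reactions shown: taken from left to right as drawn, either one is a 1,3-dipolar cycloaddition of a diazo compound to an alkyne.

The single change between the two structures lies on the alkyne: the methyl member carries a methyl group on C6, and the methoxy member carries a methoxy group, bound to C6 through its oxygen. In each member the left-hand side holds two separate molecules. One is the diazo compound, whose C9 bears an ethyl and a methyl group and is doubly bonded to N5, with N5 doubly bonded to N1. The other is the alkyne, whose triple bond joins C6 to C4, the terminal carbon that bears a hydrogen. The right-hand side holds one molecule, a ring of five atoms running C9, N5, N1, C4, C6. In both members two bonds form: C9-C6 and N1-C4. C9-N5 drops to a single bond, and C6-C4 drops from a triple to a double bond. No pair of atoms bonded on the left-hand side comes apart. The positive charge on N5 and the negative charge on N1 are gone on the right-hand side. The changed group stands on C6, an atom whose bonds change, on both sides: an alkyne carbon on the left-hand side, and a ring carbon joined to C9 and C4 on the right-hand side.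

For both members the reaction energy is taken between the separate, relaxed molecules of the two sides, right-hand side less left-hand side; reaction energies are ranked with their signs, the more negative being the lower, and not ranked at 1.0 kcal/mol or less apart; the structures of reactants and products were optimised once, at B3LYP-D3(BJ)/def2-SVP, and both levels use them; the reaction energies compared are electronic ones, for the gas phase. The reaction energies at B3LYP/def2-SVP are -48.6 kcal/mol (the methyl member) and -60.0 kcal/mol (the methoxy member): a difference of 11.4 kcal/mol, and the methoxy member lies lower. The methyl member's reaction energy at B3LYP-D3(BJ)/def2-SVP amounts to -56.5 kcal/mol, the methoxy member's to -67.6 kcal/mol, so that the methoxy member lies 11.1 kcal/mol lower. Run the methoxy member's reaction forwards and the methyl member's backwards, on paper: the energy of that exchange is the methoxy member's reaction energy less the methyl member's. The shifts from B3LYP/def2-SVP to B3LYP-D3(BJ)/def2-SVP are -7.9 kcal/mol (the methyl member) and -7.6 kcal/mol (the methoxy member); the difference reads -11.4 kcal/mol at B3LYP/def2-SVP and -11.1 kcal/mol at B3LYP-D3(BJ)/def2-SVP and so changes by 0.3 kcal/mol. Within the class (329 counted pairs from 315 reactions), 0.7 kcal/mol is the median size of a difference's change, 6.8 kcal/mol that of a reaction energy's shift; in eight pairs out of ten the change is 1.7 kcal/mol or less; ranking is possible at B3LYP/def2-SVP for 241 pairs: at B3LYP-D3(BJ)/def2-SVP the ranking comes out the same in 218, opposite in 5, too close to call in 18; this pair is part of that count. If the pair is a new one of this class, take the difference at B3LYP-D3(BJ)/def2-SVP to be its value at B3LYP/def2-SVP: within 1.7 kcal/mol of that value eight times out of ten; of the 241 ranked pairs the ranking survives in 218; for a single reaction energy the median shift is 6.8 kcal/mol, two times the difference's 0.7 kcal/mol or more; the accuracy of either level is not what these counts test. Carried over unchanged, this pair's difference would be off by 0.3 kcal/mol, within the 1.7 kcal/mol allowed; at B3LYP/def2-SVP as at B3LYP-D3(BJ)/def2-SVP, the lower reaction energy belongs to the methoxy member.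

How often such an estimate holds was counted on some computed cases of the class; for further cases it may hold less often.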